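Start with what the forecaster could see: the two drawn molecules, the bonds that change, and the method. What could it not see? Any number from the calculation. Let us name the players: partner A is `C[CH:1](C)[CH3:7]`, which bears C1, H1, C7 and H7, and partner B is `N[CH:5]=[O:8]`, which bears C5 and O8. Written out with labels, the step is `C[CH:1](C)[CH3:7].N[CH:5]=[O:8]>>C[C:1](C)=[CH2:7].N[CH2:5][OH:8]`.

Read the drawing with me. H1 sits on C1, the carbon that carries three carbon neighbours, and H7 sits on the neighbouring methyl carbon C7. C1-H1 breaks and C7-H7 breaks. On the other molecule, H1-C5 forms and H7-O8 forms. How many atoms take part? Six, and they close a ring at the transition state.

Now the forecast. The forecaster reasoned that two strong carbon-hydrogen bonds would have to stretch at once in this ring. It reasoned that the new double bond in the hydrocarbon would give back only part of that cost at the top. The barrier was therefore expected to be very high, and the forecaster thought that the substituents on the hydrocarbon would ease it only modestly. The forecaster judged that taking two hydrogens off an alkane should cost more than their addition to an amide carbonyl returns. From that it expected a late transition state, with the forming bonds already fairly short. The forecaster held that H1 should still be further from C5 than H7 from O8, since it pictured the oxygen end as the more advanced acceptor.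

What does the saddle point look like? The calculation gives 1.28 Å for H1-C5 and 1.19 Å for H7-O8 and 1.46 Å for C1-H1 and 1.40 Å for C7-H7 at the transition state. For reference, the starting hydrocarbon has C1-H1 at 1.11 Å at the reactant end of the path and C7-H7 at 1.10 Å. How far have the bonds come? A word on definitions: bond orders are Wiberg bond orders in the IAO basis and charges are IAO charges, at B3LYP-D3(BJ)/def2-SVP. By that count, on average the four forming and breaking bonds stand at 60% of their change in bond order at the transition state. As for the course of the motion, the path runs in one stage.

How high is the climb? One convention before any energy: what follows is electronic energy at M06-2X/def2-TZVP on geometries from B3LYP-D3(BJ)/def2-SVP in the gas phase wherever nothing else is named, with each barrier counted from the separated molecules. The calculation gives a barrier of 62.1 kcal/mol in electronic energy above the separated molecules at M06-2X/def2-TZVP//B3LYP-D3(BJ)/def2-SVP in the gas phase. Across the whole step it gives a reaction energy of 26.4 kcal/mol in electronic energy between the separate, relaxed molecules of the two sides at M06-2X/def2-TZVP//B3LYP-D3(BJ)/def2-SVP in the gas phase.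

Now you can go through the guesses one at a time. On the height: the blind forecast of 58.0 kcal/mol for the barrier in electronic energy above the separated molecules at M06-2X/def2-TZVP//B3LYP-D3(BJ)/def2-SVP in the gas phase came out 4.1 kcal/mol too low. On the place of the saddle point along the way: the blind forecast that the transition state would be late does not hold: this is a central transition state. On the hydrogen that travels from carbon to carbon: the blind forecast of 1.42 Å for H1-C5 at the transition state came out 0.14 Å too long, which counts as a hit. On the hydrogen that goes to oxygen: the forecast of 1.22 Å for H7-O8 came out 0.03 Å too long, which counts as a hit.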